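`CC[C:9]1=[CH:4][CH2:1]O[CH2:8]1>>CC[c:9]1[cH:4][cH:1]o[cH:8]1.[H][H]`

`Clc1ccccc1[C:9]1=[CH:4][CH2:1]O[CH2:8]1>>Clc1ccccc1-[c:9]1[cH:4][cH:1]o[cH:8]1.[H][H]`

The two reactions drawn here belong to one class: read from left to right, each is a loss of dihydrogen from a five-membered ring (a 1,4-elimination across the ring).

What stays the same in both is the ring: five atoms, four of them carbon and one oxygen, with one carbon-carbon double bond. Going round it, C9 is double-bonded to C4, C4 is joined to C1, C1 to the oxygen, the oxygen to C8, and C8 back to C9. C1 and C8 are the two ring carbons attached to the oxygen, and each carries two hydrogens. In the ethyl member and the 2-chlorophenyl member alike, H1 leaves C1 and H8 leaves C8: the bonds H1-C1 and C8-H8 break, and the new bond H1-H8 forms. In the ring, C1-C4 rises to a double bond, C9-C8 rises to a double bond, and C4-C9 drops to a single bond. The one group that differs is on C9: an ethyl chain in the ethyl member, a benzene ring with a chlorine beside the point of attachment in the 2-chlorophenyl member. C9 keeps that group and has no hydrogen to give up; it is next to C8, one of the two carbons that give up a hydrogen, and two bonds away from C1. Each member gives dihydrogen and a furan that still carries its group on C9.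

Which barrier is the lower is said only for gaps over 1.0 kcal/mol; the zero of both barriers is the reactant at its lowest located minimum; the geometries come from B3LYP-D3(BJ)/def2-SVP for both kinds of energy, the harmonic frequencies from the same level; the level B3LYP-D3(BJ)/def2-SVP and the gas phase hold for every barrier here; a free energy here means 298.15 K and an ideal gas at 1 atm for every molecule.

The ethyl member's barrier stands at 51.8 kcal/mol and the 2-chlorophenyl member's at 50.4 kcal/mol in electronic energy: the two lie 1.4 kcal/mol apart, and the 2-chlorophenyl member has the lower barrier.

In free energy, the ethyl member has a barrier of 47.7 kcal/mol and the 2-chlorophenyl member one of 46.9 kcal/mol: the two lie 0.8 kcal/mol apart, too close to call.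

The barriers move by -4.1 kcal/mol for the ethyl member and by -3.5 kcal/mol for the 2-chlorophenyl member between electronic energy and free energy; the 2-chlorophenyl member's barrier less the ethyl member's makes a gap of -1.4 kcal/mol before the change and of -0.8 kcal/mol after, a move of 0.6 kcal/mol.

Over 213 counted pairs, made of 178 reactions of this class, 4.1 kcal/mol is the median size of a barrier's move and 0.3 kcal/mol that of a gap's; eight of ten gaps move by 0.6 kcal/mol or less; counted over the 60 pairs whose gap is called in electronic energy: the same order in free energy in 41, the other order in none, too close to call in 19; the count holds this pair too.

Should a further pair of this class come up, the gap in free energy is usually found within 0.6 kcal/mol of the gap in electronic energy; against a gap's 0.3 kcal/mol, a barrier's own median move is 4.1 kcal/mol: twice as much or more; these numbers are on the change of the kind of energy alone, not on how true the harmonic treatment is.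

This pair's own move of the gap, 0.6 kcal/mol, lies within the 0.6 kcal/mol of eight in ten; the pair's order, called in electronic energy, comes too close to call in free energy.

How often such an estimate holds was counted on some computed cases of the class; for further cases it may hold less often.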